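The question: for `C[N+:5](=[CH2:2])[N-:9]C(=O)C(F)(F)F.C[C:7](C)=[CH2:8]>>C[N:5]1[CH2:2][C:7](C)(C)[CH2:8][N:9]1C(=O)C(F)(F)F`, what is the barrier at each of three levels of theory, and what does each change of level do to it?

Two bonds have to be made, C2-C7 and N9-C8. C2-N5 drops to a single bond, and C7-C8 drops to a single bond. In the first molecule C2 is a methylene end, doubly bonded to N5, which carries a methyl group and a formal positive charge. N9, bonded to N5, carries the formal negative charge and the trifluoroacetyl group. In the second molecule C7 bears two methyl groups and is doubly bonded to C8, a methylene end. So C2 joins C7 and N9 joins C8, and N5, C2, C7, C8 and N9 make a ring of five atoms in the drawn product, where both formal charges are gone. As drawn, from left to right, this step is a 1,3-dipolar cycloaddition of an azomethine imine to an alkene.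

The saddle point and the minima on both sides were optimised at B3LYP-D3(BJ)/def2-SVP in the gas phase. Every other level is a single point on those geometries. What does going from the geometry's own level to each of the others do to the barrier? What does the barrier come to at each level? And what does the reaction energy come to? For what comes, barriers are counted from the separated molecules; unless something else is named they are given in electronic energy, in the gas phase, at B3LYP-D3(BJ)/def2-SVP.

Take B3LYP-D3(BJ)/6-31G(d) first, which has the same functional as the geometry's level on another basis set. From B3LYP-D3(BJ)/def2-SVP to B3LYP-D3(BJ)/6-31G(d)//B3LYP-D3(BJ)/def2-SVP the barrier, counted from the separated molecules, moves by 0.2 kcal/mol, which counts as about the same; both barriers are in electronic energy in the gas phase. Then comes M06-2X/6-31G(d), with another functional on that basis set. From B3LYP-D3(BJ)/def2-SVP to M06-2X/6-31G(d)//B3LYP-D3(BJ)/def2-SVP the barrier, counted from the separated molecules, rises by 3.0 kcal/mol; both barriers are in electronic energy in the gas phase.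

How high is the barrier itself? Level after level on the same structures (the saddle point and the minima on both sides, from B3LYP-D3(BJ)/def2-SVP), the barrier in electronic energy above the separated molecules in the gas phase reads 8.4 kcal/mol at B3LYP-D3(BJ)/def2-SVP, 8.2 kcal/mol at B3LYP-D3(BJ)/6-31G(d) and 11.4 kcal/mol at M06-2X/6-31G(d).

Now the whole reaction, from the separate molecules to the ring. At the level of the geometries the calculation arrives at a -41.4 kcal/mol reaction energy in electronic energy between the separate, relaxed molecules of the two sides at B3LYP-D3(BJ)/def2-SVP in the gas phase. The next single point brings a -41.1 kcal/mol reaction energy in electronic energy between the separate, relaxed molecules of the two sides at B3LYP-D3(BJ)/6-31G(d)//B3LYP-D3(BJ)/def2-SVP in the gas phase. The third of the levels brings a -47.4 kcal/mol reaction energy in electronic energy between the separate, relaxed molecules of the two sides at M06-2X/6-31G(d)//B3LYP-D3(BJ)/def2-SVP in the gas phase. Outside that comparison, ωB97M-V/def2-TZVP, which benchmarks usually find more accurate, gives this step a barrier of 15.1 kcal/mol and a reaction energy of -42.9 kcal/mol on the same geometries.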